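`[H]/N=[C:7](\N)[N:1](O)CC.[CH4:3]`

Three nitrogens sit on C7 in `[H]/N=[C:7](\N)[N:1](O)CC.[CH4:3]>>[H]/N=[C:7](\N)[CH3:3].CC[NH:1]O`: an imino nitrogen, an amino nitrogen and N1, and N1 also carries a hydroxyl group and an ethyl group.

The steps of one class all share one pattern of changing bonds between the same elements; in this step a carbon-carbon bond forms, a hydrogen-nitrogen bond forms, a carbon-hydrogen bond breaks and a carbon-nitrogen bond breaks; the members are steps that start from two molecules, taken from a public data set and computed anew. The sorting looks at the changing bonds and at which of them share an atom, at nothing beyond in the molecules; the members hold up to 10 non-hydrogen atoms.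

What are the two molecules? The first is a guanidine with C7 as its carbon, drawn with a double bond to the imino nitrogen and single bonds to the amino nitrogen and N1. The imino and amino nitrogens bear only hydrogens besides C7. The second is methane: C3 bears four hydrogens, one of them H3. Neither molecule is drawn with a formal charge.

Which bonds change between the named atoms? C3-H3 breaks in methane and N1-C7 breaks in the guanidine. C3-C7 forms between the two carbons, and N1-H3 forms between the nitrogen of the guanidine and the hydrogen from methane. At the saddle point the reacting atoms C3, H3, N1 and C7 form a ring of four atoms.

What is new in the products? One is acetamidine, whose C7 now bears the methyl group of C3. The other is ethylhydroxylamine, whose N1 now bears the former H3.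

The geometries come from B3LYP-D3(BJ)/def2-SVP; the barriers, electronic energies in the gas phase, count from the separated molecules.

This step's barrier is 77.1 kcal/mol at B3LYP-D3(BJ)/def2-SVP and 80.3 kcal/mol at ωB97M-V/def2-TZVP: it moves by +3.2 kcal/mol. The class's own record, 130 steps computed alike: a median move of +4.6 kcal/mol, eight of ten from +3.1 kcal/mol to +6.4 kcal/mol: this step lies inside that span. The rule to carry over to a next step of this class computed alike: barrier at B3LYP-D3(BJ)/def2-SVP plus the class's median gives the barrier at ωB97M-V/def2-TZVP, within 1.8 kcal/mol for eight of ten or more of the steps counted. This step's own barriers, 77.1 kcal/mol at B3LYP-D3(BJ)/def2-SVP and 80.3 kcal/mol at ωB97M-V/def2-TZVP, differ by 3.2 kcal/mol; the sum with the median, 81.7 kcal/mol, is 1.4 kcal/mol off, within the allowance. The 130 steps counted include this step.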